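Question: for the reaction `CC(=O)[C:4]#[N+:9][O-:3].CC(=O)[C:8](C)=[CH2:5]>>CC(=O)[C:4]1=[N:9][O:3][C@:8](C)(C(C)=O)[CH2:5]1`, which bonds change and how high is the barrier of this step?

C4 is the carbon of the nitrile oxide: it carries an acetyl group on one side and is triply bonded to N9 on the other, and N9 is bonded to O3. As drawn, N9 bears a formal positive charge and O3 a formal negative charge, so the chain C4, N9, O3 has its two charges on neighbouring atoms and no net charge. The other molecule is an alkene with two different ends. C8 carries a methyl group and an acetyl group, and C5 is a bare methylene end with two hydrogens. Each molecule therefore has one acetyl group next to a reacting atom: on C4 in the nitrile oxide, on C8 in the alkene.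

The product shows how the two molecules join. C4 is now bonded to C5 and O3 is now bonded to C8, so a five-membered ring closes, running C4, N9, O3, C8, C5 and back to C4. The drawing also fixes the orientation: the oxygen end of the nitrile oxide goes to the alkene carbon with two substituents, and its carbon end goes to the methylene end. C4-C5 forms and O3-C8 forms in the same step. C4-N9 drops to a double bond, which stays in the ring, and C5-C8 drops to a single bond. No hydrogen moves, and neither formal charge remains in the product. C8 ends with four different substituents, namely O3, C5, the methyl group and the acetyl group, so it is a stereocentre, drawn with one configuration. C5 ends as a ring methylene between C4 and C8, and C4 keeps its acetyl group. At the transition state the reacting atoms form a ring of five atoms.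

How high is the barrier to that ring?

Energies are electronic, at B3LYP-D3(BJ)/def2-SVP; the barrier is counted from the complex of the two partners; each number in a solvent rests on single points at the gas-phase geometries and is set against the gas phase; 0.5 kcal/mol or less counts as about the same.

The calculation finds a barrier of 13.3 kcal/mol in the gas phase.

The conductor-like model lowers the barrier by 2.5 kcal/mol in acetonitrile and lowers it by 1.3 kcal/mol in toluene.

Both acetyl groups come through the step as drawn with their carbon-oxygen double bonds in place.

SMD lowers the barrier by 2.7 kcal/mol in acetonitrile and lowers it by 1.1 kcal/mol in toluene.

Which of the two continuum models is used, the conductor-like one or SMD, moves the barrier by no more than 0.5 kcal/mol for either solvent.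

The charges are IAO charges.

The labelled atoms are C4, N9 and O3 of the nitrile oxide and C5 and C8 of the alkene; at them C4-C5 and O3-C8 form, C4-N9 drops to a double bond and C5-C8 drops to a single bond.

The labelled atoms bear 0.15 e less charge, whatever its sign, at the transition state than at the reactant end of the path.

Take 100 steps computed alike whose labelled atoms bear over 0.10 e less charge, signs aside, at the transition state: acetonitrile in the conductor-like model lowers the barrier in 31 of them, leaves it about the same in 36 and raises it in 33; this step is among the 31 with the lower barrier; in SMD acetonitrile lowers this step's barrier.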